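Note to self on the amine-borane pair. Start from the reaction as drawn for the methyl member: `C[Si](C)(C)C[NH2+:1][BH3-:9].C[CH:5]=[O:4]>>C[Si](C)(C)C[NH:1][BH2:9].C[CH2:5][OH:4]`. N1 carries H1, a second hydrogen and a trimethylsilylmethyl group. B9 carries H9 plus two other hydrogens. The drawing puts a positive formal charge on N1 and a negative one on B9. The carbonyl partner is `C[CH:5]=[O:4]` in the methyl member and `[CH2:5]=[O:4]` in the hydrogen member. C5 is the carbonyl carbon and O4 its oxygen. The one change is the group on C5: methyl in one member, hydrogen in the other. That group stands directly on an atom that gains a bond. As drawn, H1 moves from N1 to O4 and H9 moves from B9 to C5. H1-O4 and H9-C5 form, H1-N1 and B9-H9 break, and C5-O4 drops to a single bond.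

The forecaster reasoned that a methyl group on C5 would push electron density into that carbon. It judged that C5 would then be less receptive to the incoming hydride H9. The forecaster thought the compact cyclic transition state would be harder to assemble with a methyl group there. The forecaster assumed the proton transfer to O4 would be largely indifferent to the group. It inferred that the whole difference would come from C5. The forecaster expected the hydrogen member to have the lower barrier. It guessed a size for the gap as well.

Unless something else is named, an energy here is an electronic energy at ωB97M-V/def2-TZVP on geometries from B3LYP-D3(BJ)/def2-SVP in the gas phase, and a barrier is counted from the separated molecules. On the order of the two barriers, the blind forecast that the hydrogen member would have the lower barrier holds: the barrier in electronic energy above the separated molecules at ωB97M-V/def2-TZVP//B3LYP-D3(BJ)/def2-SVP in the gas phase for the hydrogen member, 3.5 kcal/mol, is lower than that for the methyl member, 6.9 kcal/mol. The blind forecast of 3.0 kcal/mol for the gap by which the hydrogen member would lie below the other, both barriers taken in electronic energy above the separated molecules at ωB97M-V/def2-TZVP//B3LYP-D3(BJ)/def2-SVP in the gas phase, came out 0.4 kcal/mol too small, which counts as a hit. For these notes, the barrier in electronic energy above the separated molecules at ωB97M-V/def2-TZVP//B3LYP-D3(BJ)/def2-SVP in the gas phase of the methyl member lies 3.4 kcal/mol above that of the hydrogen member.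

Now the transition states, one member beside the other. Bond orders are Wiberg bond orders in the IAO basis and charges are IAO charges, at B3LYP-D3(BJ)/def2-SVP. The transition state is early in both members. The group stands on C5. The bond to ask about next is H9-C5, with its partner B9-H9. B9-H9 and H9-C5 are about equally far along at the transition state of the hydrogen member, and at the transition state of the methyl member, B9-H9 and H9-C5 are about equally far along. Then the proton side, where H1 moves from N1 to O4. At the transition state of the hydrogen member, H1-O4 and H1-N1 are about equally far along, and at the transition state of the methyl member, H1-O4 and H1-N1 are about equally far along. Now set the two sides against each other. At the transition state of the hydrogen member, H1-O4 is less advanced than H9-C5, and at the transition state of the methyl member, H1-O4 is less advanced than H9-C5. B9-H9 is further along than H1-N1 at the transition state of the hydrogen member, and at the transition state of the methyl member, B9-H9 is further along than H1-N1.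

For the remaining reacting atoms and the overall progress, the two members are about the same in the mean share of their change in bond order that the four forming and breaking bonds have made, the charge on H1, the charge on N1, the charge on B9, the charge on H9, the charge on O4 and the synchronicity, all at the transition state. At C5 itself, the charge on C5 at the transition state of the hydrogen member, 0.05 e, is more negative than that at the transition state of the methyl member, 0.18 e.

Then the end of the step, with `CCO` and `CO` as the alcohols formed beside `BNC[Si](C)(C)C`. The reaction energy in electronic energy between the separate, relaxed molecules of the two sides at ωB97M-V/def2-TZVP//B3LYP-D3(BJ)/def2-SVP in the gas phase for the hydrogen member, -25.2 kcal/mol, is lower than that for the methyl member, -19.4 kcal/mol. One more pair of numbers goes in here. The barrier in electronic energy above the separated molecules at B3LYP-D3(BJ)/def2-SVP in the gas phase for the methyl member, -0.6 kcal/mol, is higher than that for the hydrogen member, -4.1 kcal/mol.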